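How do a ketene and an aldehyde join into a lactone, and what sets the cis lactone apart from the trans lactone?

Let us begin with what both paths share. They start from the same two molecules, the ketene `C[CH:3]=[C:9]=O` and the aldehyde `CC(C)(C)OC[CH:2]=[O:7]`, and they change the same bonds: `C[CH:3]=[C:9]=O.CC(C)(C)OC[CH:2]=[O:7]>>CC(C)(C)OC[C@@H:2]1[C@H:3](C)[C:9](=O)[O:7]1`. Take the labels one atom at a time. C3 is the ketene carbon that carries the methyl group, and C9 is its carbonyl carbon. C2 is the aldehyde carbon, which carries the tert-butoxymethyl group, and O7 is the aldehyde oxygen. C3-C2 forms, joining the two carbons, and C9-O7 closes the ring through the oxygen. C3-C9 drops to a single bond, and C2-O7 drops to a single bond. Notice that each new bond joins one atom of the ketene to one atom of the aldehyde. Now trace the ring with your finger: C2, C3, C9, O7, and back to C2. The product is a lactone with a four-membered ring, and the methyl group and the tert-butoxymethyl group stand on neighbouring ring carbons.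

So where do the paths part? The bonds are the same on both, and the fork lies in the name of the product. One path ends at the cis lactone `C[C@@H:3]1[C:9](=O)[O:7][C@@H:2]1COC(C)(C)C`, the other at the trans lactone `C[C@H:3]1[C:9](=O)[O:7][C@@H:2]1COC(C)(C)C`. As drawn, the two products have the same atoms joined in the same order, and their configurations differ at C3, with C2 the same in both.

For the changes in the bonds we need one convention: bond orders are Wiberg bond orders in the IAO basis, at B3LYP-D3(BJ)/def2-SVP. That leaves three open questions. How long are C3-C2 and C9-O7 at each transition state? How far has each of them come in bond order? And how high does each barrier stand?

Take the cis lactone path. The saddle point shows 2.28 Å for C3-C2 and 1.82 Å for C9-O7 at the transition state of the cis lactone path. As for how far these bonds have come, C3-C2 has made 31% of its change in bond order, and C9-O7 has made 39% of its change in bond order.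

Now turn to the trans lactone path. Here the saddle point shows 2.44 Å for C3-C2 and 1.64 Å for C9-O7 at the transition state of the trans lactone path. In bond order, C3-C2 has made 32% of its change in bond order, and C9-O7 has made 54% of its change in bond order.

With both structures in view, we can put them on one energy scale. Before we read any energy, here is the convention: barriers are counted from the separated molecules; unless something else is named they are given in electronic energy, in the gas phase, at ωB97M-V/def2-TZVP//B3LYP-D3(BJ)/def2-SVP. Set side by side, from the cis lactone path to the trans lactone path the barrier in electronic energy above the separated molecules at ωB97M-V/def2-TZVP//B3LYP-D3(BJ)/def2-SVP in the gas phase goes up by 1.7 kcal/mol, from 21.8 kcal/mol to 23.5 kcal/mol. The cis lactone path is favoured over the trans lactone path, of the paths computed.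

Next, what sets the two transition states apart? Let us go one bond at a time, beginning with the bond that joins the two carbons. C3-C2 at the transition state of the trans lactone path, 2.44 Å, is longer than that bond at the transition state of the cis lactone path, 2.28 Å. The share of its change in bond order that C3-C2 has made at the transition state of the cis lactone path, 31%, and that at the transition state of the trans lactone path, 32%, are about the same.

And what about the bond that closes the ring through the oxygen? C9-O7 at the transition state of the trans lactone path, 1.64 Å, is shorter than that bond at the transition state of the cis lactone path, 1.82 Å, and the share of its change in bond order that C9-O7 has made at the transition state of the trans lactone path, 54%, is larger than that at the transition state of the cis lactone path, 39%.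

Where does each transition state stand along its own path? The transition state of the cis lactone path is early, and the transition state of the trans lactone path is central.

Now look at the products against the starting molecules. How do the two compare in energy? The reaction energy in electronic energy between the separate, relaxed molecules of the two sides at ωB97M-V/def2-TZVP//B3LYP-D3(BJ)/def2-SVP in the gas phase on the cis lactone path, -36.3 kcal/mol, and that on the trans lactone path, -36.7 kcal/mol, are about the same.

And the barriers at the level used for the geometries? The barrier in electronic energy above the separated molecules at B3LYP-D3(BJ)/def2-SVP in the gas phase on the cis lactone path, 18.3 kcal/mol, and that on the trans lactone path, 18.6 kcal/mol, are about the same.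

How does the barrier go with the C9-O7 distance at the transition state in this pair?

In this pair the lower barrier in electronic energy above the separated molecules at ωB97M-V/def2-TZVP//B3LYP-D3(BJ)/def2-SVP in the gas phase goes with the longer C9-O7 distance at the transition state.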